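The reactant `COC[C@@H]1C[C@H:8]2[C:7](=O)[O:6][C@@H:2]1[CH:5]=[CH:3]2` carries a lactone bridge, C7 with its carbonyl oxygen and O6, between the bridgehead carbons C8 and C2, and a methoxymethyl group on the ring carbon next to C2. The whole step is drawn as `COC[C@@H]1C[C@H:8]2[C:7](=O)[O:6][C@@H:2]1[CH:5]=[CH:3]2>>O=[C:7]=[O:6].COC[C@@H]1C[CH:8]=[CH:3][CH:5]=[CH:2]1`.

The step drawn here, read from left to right, is a retro-Diels-Alder loss of carbon dioxide from the bicyclic adduct of a 2-pyrone and an alkene.

Which groups sit at the reacting atoms? C2 bears one hydrogen, O6 and C5, and its remaining bond goes to the ring carbon that holds the methoxymethyl group. C8 bears one hydrogen, C7 and C3, and its remaining bond goes to the ring methylene. C3 and C5, each with one hydrogen, form the alkene bridge between C8 and C2.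

Which bonds break? Two: C8-C7 breaks and C2-O6 breaks. C7 departs with O6 and its carbonyl oxygen as `O=[C:7]=[O:6]`, in which O6-C7 rises to a double bond.

What is new in the carbocycle? In `COC[C@H]1[CH:2]=[CH:5][CH:3]=[CH:8]C1`, a six-membered ring, C8-C3 rises to a double bond, C5-C2 rises to a double bond, and C3-C5 drops to a single bond. C8 and C2 are now alkene carbons.

One level throughout, B3LYP-D3(BJ)/def2-SVP, gas phase, geometries and harmonic frequencies included; in this class one molecule passes through the saddle point; each barrier is taken from the reactant at its lowest located minimum.

The energy that vibrations keep at absolute zero, the zero-point energy, differs between starting point and saddle point: that difference is added to the electronic barrier.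

This step shows 33.6 kcal/mol as electronic barrier and 31.2 kcal/mol with zero-point energy, hence a correction of -2.4 kcal/mol.

The corrections of 413 counted steps of the class have a median of -2.6 kcal/mol; four fifths lie from -2.7 kcal/mol to -2.4 kcal/mol; the step told here lies at the upper end of that range.

Expect a further step's barrier with zero-point energy to be its electronic barrier less 2.6 kcal/mol, with a margin of 0.2 kcal/mol, as in at least four of five counted steps of the class.

Here: 33.6 kcal/mol less 2.6 kcal/mol leaves 31.0 kcal/mol, against 31.2 kcal/mol computed: 0.2 kcal/mol apart, inside the margin. On the same geometries the more reliable ωB97M-V/def2-TZVP gives this step an electronic barrier of 40.8 kcal/mol.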